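`C[Si](C)(C)O[C:2](=[CH2:7])[CH2:9][S@@:3](C)=[O:8]`

Bonds to track: C7-O8 and C9-S3, in `C[Si](C)(C)O[C:2](=[CH2:7])[CH2:9][S@@:3](C)=[O:8]>>C[Si](C)(C)O[C:2]([CH2:7][O:8][S:3]C)=[CH2:9]`.

As drawn, from left to right, this step is a [2,3]-sigmatropic rearrangement of an allylic sulfoxide or selenoxide (the Mislow-Evans type).

C7-O8 is the new bond on the product side, and C9-S3 is gone. The reactant is an allyl sulfoxide with a silyl enol ether built into its allyl unit: C2 carries a trimethylsiloxy group, is double-bonded to the methylene C7 and is single-bonded to the methylene C9. C9 holds S3. S3 bears a methyl group and O8, and it is drawn as a stereocentre. The product is an isomer of the reactant, a sulfenate ester. O8 now bridges C7 and S3, and S3 has just two partners, its methyl group and O8, with no stereocentre marked there. The sulfur-oxygen link is drawn double in the reactant and single in the product. Within the allyl unit the double bond has changed place: C2-C9 rises to a double bond and C7-C2 drops to a single bond. C9 ends as a terminal methylene on C2.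

Each reaction energy is taken between the reactant and the product, each at its lowest located minimum; both levels are run on one set of geometries, from B3LYP-D3(BJ)/def2-SVP; the energies are electronic, in the gas phase. At M06-2X/def2-TZVP this step's reaction energy is 1.2 kcal/mol; at ωB97M-V/def2-TZVP it is 3.0 kcal/mol; the shift is +1.8 kcal/mol. In this class, with 139 steps counted, the shift has a median of +1.4 kcal/mol, eight of ten from 0.0 kcal/mol to +2.2 kcal/mol; among those counted, this step lies inside that span. Given a further step of the class, the estimate of the reaction energy at ωB97M-V/def2-TZVP is the value at M06-2X/def2-TZVP plus 1.4 kcal/mol, usually to within 1.4 kcal/mol (how far the span above reaches from its median); such a margin covers the move from one level to the other and says nothing of the error left at the second. This step by the rule: 1.2 kcal/mol plus 1.4 kcal/mol comes to 2.6 kcal/mol; the calculation at ωB97M-V/def2-TZVP has 3.0 kcal/mol, 0.4 kcal/mol away, inside the margin.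

How often such an estimate holds was counted on some computed cases of the class; for further cases it may hold less often.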